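The reactant `[CH3:4][CH2:1][NH:3][CH:5]=[O:8]` is a formamide whose nitrogen N3 carries an ethyl group. C1 is the methylene carbon bonded to N3, C4 is the terminal methyl carbon, and H4 is one of the hydrogens on C4. On the other side of N3 sits the formyl carbon C5, doubly bonded to the oxygen O8. The products are ethene, `[CH2:4]=[CH2:1]`, and the hydroxy imine `[H]/[N:3]=[CH:5]/[OH:8]`. Reading the two sides against each other, O8-H4 forms, C4-H4 breaks and C1-N3 breaks. In the drawn structures C4-C1 rises to a double bond, N3-C5 rises to a double bond, and C5-O8 drops to a single bond. The reacting atoms O8, C5, N3, C1, C4 and H4 form a ring of six atoms at the transition state.

From these structures alone a forecaster tried to anticipate the course of the reaction. The forecaster pictured a hydrogen transfer joined to a fragmentation within the six-membered ring, and it expected the geometry to change continuously through one transition state, with no intermediate and no second stage. The forecaster reasoned that the bond from nitrogen to the alkyl carbon is strong and that the amide oxygen should be a poor acceptor for the hydrogen, so the barrier was expected to be high. The forecaster judged the products to be less stable than the reactant, and it expected the transition state to lie toward the product side for that reason. On the sequence, the forecaster argued that the hydrogen transfer would come first, because cleaving the bond to nitrogen without the compensating hydrogen shift should leave an unfavourable charged or open-shell fragment.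

Two conventions are needed to follow the path: the level is B3LYP-D3(BJ)/def2-SVP in the gas phase and the energies are given in electronic energy, unless something else is named; a barrier is counted from the minimum at the reactant end of the path, and bond orders are Wiberg bond orders in the IAO basis.

The place to look in the middle of the path is the hydrogen H4 between C4 and O8, along with the separation of C1 from N3: at 50% of the stretch of the path in which the bonds change the electronic energy at B3LYP-D3(BJ)/def2-SVP in the gas phase is 59.6 kcal/mol above the minimum at the reactant end of the path, with O8-H4 at 1.30 Å (bond order 0.34), C4-H4 at 1.32 Å (0.52), C1-N3 at 1.97 Å (0.56). Where does the saddle point stand on this scale? In the calculation, the transition state lies at 56% of the stretch of the path in which the bonds change. On its position, the blind forecast that the transition state would be late holds: judged by how far the bond changes have come, the transition state is late.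

The height of that saddle point is the next question. The path's own energy surface yields a 61.9 kcal/mol barrier in electronic energy above the minimum at the reactant end of the path at B3LYP-D3(BJ)/def2-SVP in the gas phase. A single-point evaluation on the same geometries gives a 64.2 kcal/mol barrier in electronic energy above the minimum at the reactant end of the path at ωB97M-V/def2-TZVP//B3LYP-D3(BJ)/def2-SVP in the gas phase. Regarding the height, the blind forecast of 58.0 kcal/mol for the barrier in electronic energy above the minimum at the reactant end of the path at B3LYP-D3(BJ)/def2-SVP in the gas phase was 3.9 kcal/mol too low.

What remains is how the three bonds are spaced along the path. For the two bonds that break, C4-H4 reaches half of its change at 51% of the stretch of the path in which the bonds change, and C1-N3 reaches half of its change at 54% of that stretch. The blind forecast that C4-H4 would change before C1-N3 along the path stays open: the calculation does not settle it. As to the number of stages, the forecast that the path would run in one stage holds: along the path the bonds change in one stage.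

At the product end the quantities to inspect are the new bond from O8 to H4 and the distances that now separate ethene from the hydroxy imine: at 100% of the stretch of the path in which the bonds change the electronic energy at B3LYP-D3(BJ)/def2-SVP in the gas phase is 47.3 kcal/mol above the minimum at the reactant end of the path, with O8-H4 at 0.99 Å (bond order 0.77), C4-H4 at 1.90 Å (0.06), C1-N3 at 2.35 Å (0.09).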